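Let us start with what the forecaster could see, and what it could not. It had the drawn structures, the list of bonds that change, the method and the medium. It had no energy, no length and no bond order from the calculation. You are in the same position for the next few minutes.

What do the structures say? The reactant is `[H]/N=C\N(C)C[CH2:7][CH:1](O)[OH:9]`. Its carbon C1 carries two hydroxyl groups, the hydrogen H1 and the methylene carbon C7. In the labelled form the step reads `[H]/N=C\N(C)C[CH2:7][CH:1](O)[OH:9]>>[H]/[O+:9]=[C-:1]\O.[H]/N=C\N(C)C[CH3:7]`. The C1-C7 bond breaks, the C1-H1 bond breaks, and a new bond C7-H1 forms. The chain therefore leaves as `[H]/N=C\N(C)C[CH3:7]`, and C1 keeps only its two oxygen atoms in `[H]/[O+:9]=[C-:1]\O`. Three of the named atoms, C1, H1 and C7, form the ring in which all of this happens.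

How did the forecaster get to a barrier? The forecaster pictured a tight triangle of two carbons and one bridging hydrogen. It reasoned that such a shift should be costly, since a carbon-carbon bond is given up and a divalent carbon is created. The forecaster thought that the lone pairs of the two hydroxyl groups would steady the carbon left behind, so the cost should come down somewhat. The forecaster judged that the distant amidine end should matter hardly at all. A very high barrier was still expected.

And the geometry? The forecaster assumed a strongly uphill step, so it expected a product-like, late transition state. It expected H1 to be stretched away from C1 and already close to C7, and it guessed the same length for both bonds to H1.

Now to the calculation, and you should take the triangle side by side. Start with the hydrogen's old bond. The optimised reactant has a C1-H1 distance of 1.11 Å at the reactant end of the path, and the saddle point has a C1-H1 distance of 1.16 Å at the transition state. For this side of the triangle, the forecast of 1.40 Å for C1-H1 came out 0.24 Å too long. What about the new bond? The same structure shows a C7-H1 distance of 1.62 Å, to be set beside a C7-H1 distance of 1.10 Å at the product end of the path. The blind forecast of 1.40 Å for C7-H1 at the transition state came out 0.22 Å too short. The third side is the carbon-carbon bond, with a C1-C7 distance of 1.54 Å at the reactant end of the path and a C1-C7 distance of 2.32 Å at the transition state.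

How high is the climb? A word on conventions: barriers are counted from the minimum at the reactant end of the path; unless something else is named they are given in electronic energy, in the gas phase, at ωB97M-V/def2-TZVP//B3LYP-D3(BJ)/def2-SVP. The computed path leads over a barrier in electronic energy above the minimum at the reactant end of the path at ωB97M-V/def2-TZVP//B3LYP-D3(BJ)/def2-SVP in the gas phase that comes to 84.3 kcal/mol. Against that number, the blind forecast of 75.0 kcal/mol for the barrier in electronic energy above the minimum at the reactant end of the path at ωB97M-V/def2-TZVP//B3LYP-D3(BJ)/def2-SVP in the gas phase came out 9.3 kcal/mol too low.

How far have the bonds come at the top? You need one more convention here: bond orders are Wiberg bond orders in the IAO basis and charges are IAO charges, at B3LYP-D3(BJ)/def2-SVP. Bond by bond, C1-C7 has covered 43% of the way to its product bond order at the transition state, while C1-H1 has covered 22% of the way to its product bond order and C7-H1 has covered 21% of the way to its product bond order. Over the whole triangle, the three forming and breaking bonds have made 29% of their change in bond order on average. On the place of the saddle point along the path, the blind forecast that the transition state would be late does not hold: the saddle point is early.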